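As drawn, the diene `[CH2:5]=[CH:1][C:7](=[CH2:6])C(F)(F)F` carries a trifluoromethyl group on the inner carbon C7, next to the methylene end C6; the other methylene end, C5, hangs on the unsubstituted C1. In the alkene `CO/[CH:4]=[CH:2]/[N+](=O)[O-]` the methoxy group stands on C4 and the nitro group on C2, on opposite sides of the double bond. C5-C4 forms and C6-C2 forms, so a cyclohexene closes. C5-C1, C7-C6 and C4-C2 each drop to a single bond, and C1-C7 rises to a double bond. The product is `CO[C@@H]1CC=C(C(F)(F)F)C[C@H]1[N+](=O)[O-]`, and the reacting atoms form a ring of six atoms at an endo transition state.

The forecaster reasoned that the nitro group would make the alkene a willing partner. It thought that the methoxy group should take back part of that effect. The forecaster argued that the trifluoromethyl group would pull electron density out of the diene, which should set the barrier above that of a plain activated cycloaddition. For the reaction energy, the forecaster expected a strong release from turning two pi bonds into two sigma bonds, and it thought that the lost conjugation of the nitro and methoxy groups should trim this somewhat.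

A convention comes before any value: unless something else is named, an energy here is an electronic energy at ωB97M-V/def2-TZVP on geometries from B3LYP-D3(BJ)/def2-SVP in the gas phase, and a barrier is counted from the separated molecules. For the endo saddle point the calculation gives a barrier in electronic energy above the separated molecules at ωB97M-V/def2-TZVP//B3LYP-D3(BJ)/def2-SVP in the gas phase that comes to 22.1 kcal/mol. On the height of the climb, the blind forecast of 19.0 kcal/mol for the barrier in electronic energy above the separated molecules at ωB97M-V/def2-TZVP//B3LYP-D3(BJ)/def2-SVP in the gas phase was 3.1 kcal/mol too low. The product side is fixed by a reaction energy in electronic energy between the separate, relaxed molecules of the two sides at ωB97M-V/def2-TZVP//B3LYP-D3(BJ)/def2-SVP in the gas phase that comes to -47.5 kcal/mol. The blind forecast of -36.0 kcal/mol for the reaction energy in electronic energy between the separate, relaxed molecules of the two sides at ωB97M-V/def2-TZVP//B3LYP-D3(BJ)/def2-SVP in the gas phase was 11.5 kcal/mol too high.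

The same saddle point can be quoted in other kinds of energy. With vibrations included, going from electronic energy to electronic energy with zero-point energy at B3LYP-D3(BJ)/def2-SVP in the gas phase raises the barrier, counted from the separated molecules, by 1.3 kcal/mol. One step on, going from electronic energy to enthalpy at B3LYP-D3(BJ)/def2-SVP in the gas phase moves the barrier, counted from the separated molecules, by 0.6 kcal/mol, which counts as about the same. The free energy is another matter: going from electronic energy to free energy (harmonic, 1 atm) at B3LYP-D3(BJ)/def2-SVP in the gas phase raises the barrier, counted from the separated molecules, by 15.1 kcal/mol. In the treatment of low modes after Grimme, the entropy of each vibration lies between that of a harmonic oscillator and that of a free rotor, closer to the rotor the softer the vibration, while zero-point energy and enthalpy stay harmonic. Treated this way, the system has a barrier in free energy (low modes after Grimme, 1 atm) above the separated molecules at ωB97M-V/def2-TZVP//B3LYP-D3(BJ)/def2-SVP in the gas phase that comes to 37.9 kcal/mol. With the harmonic treatment and the other standard state, one finds a barrier in free energy (harmonic, 1 M) above the separated molecules at ωB97M-V/def2-TZVP//B3LYP-D3(BJ)/def2-SVP in the gas phase that comes to 35.3 kcal/mol.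

There remains the level of theory on fixed geometries: keeping the structures of the saddle point and of the minima on both sides as B3LYP-D3(BJ)/def2-SVP gave them, the barrier in electronic energy above the separated molecules in the gas phase is 14.9 kcal/mol at B3LYP-D3(BJ)/def2-SVP, 18.9 kcal/mol at M06-2X/6-311+G(d,p), 16.6 kcal/mol at M06-2X/6-31G(d), 24.1 kcal/mol at ωB97X-D/def2-TZVP and 22.1 kcal/mol at ωB97M-V/def2-TZVP. Against the geometry's own level, going from B3LYP-D3(BJ)/def2-SVP to M06-2X/6-31G(d)//B3LYP-D3(BJ)/def2-SVP, in electronic energy in the gas phase, raises the barrier, counted from the separated molecules, by 1.7 kcal/mol, and going from B3LYP-D3(BJ)/def2-SVP to M06-2X/6-311+G(d,p)//B3LYP-D3(BJ)/def2-SVP, in electronic energy in the gas phase, raises the barrier, counted from the separated molecules, by 4.0 kcal/mol. For the last functional of the set, going from B3LYP-D3(BJ)/def2-SVP to ωB97X-D/def2-TZVP//B3LYP-D3(BJ)/def2-SVP, in electronic energy in the gas phase, raises the barrier, counted from the separated molecules, by 9.2 kcal/mol.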